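Which bonds change in the step `CC[CH:6]([OH:5])[CH2:2]N.[CH2:4]=[CH2:1]>>CC[CH:6]=[O:5].N[CH2:2][CH2:1][CH3:4]`, and where does its barrier stand within its class?

C4-H5 and C2-C1 have to be made, and H5-O5 and C2-C6 have to be broken. Steps of two public data sets, computed anew, with the same pattern of forming, breaking and order-changing bonds between the same elements make up its class.

One molecule, `CC[CH:6]([OH:5])[CH2:2]N`, is an amino alcohol with a chain of four carbons. C6 carries the hydroxyl group, made up of O5 and H5, along with an ethyl group, one hydrogen and the methylene carbon C2. C2 in turn carries the amino group and two hydrogens. The other molecule, `[CH2:4]=[CH2:1]`, is ethene: C4 and C1 are its two methylene ends, joined by a double bond, with only hydrogens on them. Both molecules are neutral, and neither holds a ring.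

C2-C6 is the carbon-carbon bond between the carbon bearing the hydroxyl group and the carbon bearing the amino group. Breaking it divides the amino alcohol into two fragments: one holds C6, O5 and the ethyl group, the other holds C2 and the amino group. C2 is then bound to C1 through the new bond C2-C1. H5 leaves O5 and ends on C4 through the new bond C4-H5. In the same step C6-O5 rises to a double bond and C1-C4 drops to a single bond. At the saddle point the reacting atoms O5, C6, C2, C1, C4 and H5 form a ring of six atoms.

What is new on the right is an aldehyde, propanal, `CC[CH:6]=[O:5]`, with its double bond between C6 and O5, and a primary amine, propylamine, `[CH3:4][CH2:1][CH2:2]N`, with a chain of three carbons in which C4 is now a methyl group bearing the former H5.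

Geometries from B3LYP-D3(BJ)/def2-SVP; on them electronic energies in the gas phase, barriers from the separated molecules. This step's barrier is 85.1 kcal/mol at B3LYP/def2-SVP and 78.9 kcal/mol at B3LYP-D3(BJ)/def2-SVP: it moves by -6.2 kcal/mol. Its class, 68 steps computed alike, has a median of -6.6 kcal/mol for that change, with eight of ten from -8.1 kcal/mol to -5.6 kcal/mol: this step lies inside that span. Add the class's median to a barrier at B3LYP/def2-SVP: in eight of ten or more of these steps the sum lay within 1.5 kcal/mol of the barrier at B3LYP-D3(BJ)/def2-SVP; on a next step of the class allow for as much. For this step the sum is 78.5 kcal/mol and the barrier at B3LYP-D3(BJ)/def2-SVP 78.9 kcal/mol: 0.4 kcal/mol apart, within the allowance; without the median added the miss is 6.2 kcal/mol; this step is itself among the 68 steps counted.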